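This discussion opens at the reactant end of the path, where each of the two partners still has the bonding that its drawn structure shows. The reaction, with its reacting atoms labelled, is `C[C:1](C)=[O+:6][O-:8].CC(=O)OCC[SH:4]>>CC(=O)OCC[S:4][C:1](C)(C)[O:6][OH:8]`. As drawn, from left to right, this step is an addition of the S-H bond of a single thiol molecule across a carbonyl oxide, computed in the gas phase.

In the first partner, `C[C:1](C)=[O+:6][O-:8]`, C1 carries two methyl groups and is doubly bonded to O6; O6 bears a formal positive charge and is singly bonded to O8, which bears a formal negative charge. In the second partner, `CC(=O)OCC[SH:4]`, S4 holds H4 at one end of a two-carbon chain, and the other end of that chain carries the ester group. The product, `CC(=O)OCC[S:4][C:1](C)(C)[O:6][OH:8]`, has no formal charges: C1 is bonded to S4, to O6 and to both methyl groups, O6 remains bonded to O8, and the former H4 is bonded to O8. Reading across the two sides, two bonds form, C1-S4 and O8-H4, and one breaks, S4-H4. C1-O6 drops to a single bond. The ester group and the two-carbon chain are drawn alike on both sides. All of these changes are drawn within the same step. The path runs in one stage.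

Where on the path does the transition state lie? 31% of the stretch of the path in which the bonds change lies before the transition state. Unless the sentence names something else, read every energy as electronic energy at B3LYP-D3(BJ)/def2-SVP in the gas phase and every barrier as measured from the complex of the two partners. How high does that transition state stand? The path has a barrier that comes to 5.3 kcal/mol above the complex of the two partners, in electronic energy at B3LYP-D3(BJ)/def2-SVP in the gas phase. Beside it stands a barrier that comes to 7.0 kcal/mol above the complex of the two partners, in electronic energy at ωB97M-V/def2-TZVP//B3LYP-D3(BJ)/def2-SVP in the gas phase.

The bond orders are of Wiberg's kind, in the IAO basis and the charges are IAO charges. How far have the three forming and breaking bonds come at the transition state? The three forming and breaking bonds have made 25% of their change in bond order at the transition state, on average: by that measure (under 40% early, over 60% late) it is early; where it lies on the way, in per cent of the stretch, is another measure. Do O8-H4 and S4-H4 change one after the other, or together? Along the path O8-H4 and S4-H4 change together.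

The atom to watch now is H4, drawn on S4 in the thiol and on O8 in the product. At 50% of the stretch of the path in which the bonds change, the electronic energy at B3LYP-D3(BJ)/def2-SVP in the gas phase is 5.0 kcal/mol below the complex of the two partners, with C1-S4 at 2.47 Å (bond order 0.60), O8-H4 at 1.03 Å (0.67), S4-H4 at 1.94 Å (0.22). Attention then turns to C1 and its new neighbour S4. At 96% of that stretch the energy is -23.2 kcal/mol, with C1-S4 at 1.99 Å (bond order 0.88), O8-H4 at 0.99 Å (0.78), S4-H4 at 2.22 Å (0.09). From the point at 96% of that stretch the energy has 5.6 kcal/mol yet to fall to the minimum at the product end of the path. The calculation gives a reaction energy that comes to -28.8 kcal/mol between the minima at the two ends of the path, in electronic energy at B3LYP-D3(BJ)/def2-SVP in the gas phase.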